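`c1(C)c2c(ccc1)C(N(C2=O)[C@@H:6]([C:5]([NH:1][c:7]1[cH:3]cc(cn1)-c1ccccc1)=[O:4])C)=O`

C5 carries O4 and C6, and C6 bears a methyl group and the nitrogen of an imide, whose ring is fused to a benzene ring with its own methyl group. N1 carries H1 and C7, the pyridine carbon bonded to the ring nitrogen and to C3, and a phenyl group sits on the far side of that pyridine ring. Here is the whole molecule: `c1(C)c2c(ccc1)C(N(C2=O)[C@@H:6]([C:5]([NH:1][c:7]1[cH:3]cc(cn1)-c1ccccc1)=[O:4])C)=O`. The bond that moves is C5-N1. The motion is a rotation around the bond from carbon to nitrogen of an N-aryl amide. The side of O4 is held by C7 in the form it leaves and by H1 in the form it reaches. Coordinates and energies were computed with a neural network potential, OrbMol v2.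

The forecaster read the start as the usual amide arrangement, with the pyridine ring on the side of O4 and H1 pointing toward C6. That form seemed to have extra help, as the hydrogen on C3 made a weak contact to O4, the ring nitrogen lay away from O4, and H1 could reach an imide carbonyl oxygen in a weak hydrogen bond. The end put H1 beside O4 and the ring against the crowded C6, which lost those contacts, added strain, probably twisted the ring and lined up the dipoles less well, so the forecaster judged it clearly uphill. The barrier looked lower than for a simple alkyl amide, as the electron-poor pyridine ring competed for the lone pair on N1 and weakened its donation into the carbonyl. The electron-withdrawing imide pushed slightly the other way, and the start lost its stabilising contacts on the way up, which, with nothing around the polar start in the gas phase, settled the forecaster's figure. At the saddle point, the forecaster pictured N1 as pyramidalised, with its lone pair out of step with the carbonyl and C5-N1 stretched almost to a single bond.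

Gas-phase electronic energy is meant, counted from the first minimum, except where stated. The calculation yields a 14.8 kcal/mol barrier in electronic energy. The barrier belongs to one initial conformer. The guess of 17.0 kcal/mol for the barrier in electronic energy lay 2.2 kcal/mol too high. The thermal correction leaves a barrier of 14.7 kcal/mol in free energy at 298 K, Grimme's treatment of low modes. The second minimum sits 5.0 kcal/mol above the first in electronic energy. The guess for the end minus the start in electronic energy, 5.5 kcal/mol, turned out 0.5 kcal/mol too high. In free energy at 298 K the end lies at 5.2 kcal/mol against the start. The second minimum holds a return barrier of 9.8 kcal/mol in electronic energy.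

In the form it leaves C5-N1 is 1.36 Å, at the transition state 1.44 Å, in the form it reaches 1.37 Å. For the axis at the saddle point the guess, 1.44 Å, equals what was computed. In the form it leaves the sum of the three bond angles at N1 is 360°, at the transition state about 340°, in the form it reaches 360°. The torsion angle O4-C5-N1-H1 goes from about 180° through 71° at the saddle to about 15°. The torsion angle O4-C5-N1-C7 passes from about 0° through -60° at the transition state to about -170°. At the saddle point C7 and H1 straddle the carbonyl plane and lean toward O4. Only one of the two ways over the top was calculated. The group joined through C6-C5 turns as well, and the group joined through N1-C7 turns as well. At the saddle point the tilt about N1-C7, counted from flat, comes to about 35°; it is about 5° in the form it leaves and about 50° in the form it reaches. C5-C6 is 1.54 Å in the form it leaves, 1.52 Å in the transition structure and 1.53 Å in the form it reaches. The potential approximates ωB97M-V with def2-TZVPD.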